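`COC(=O)C(C)(C)[c:9]1[n:1][s:7][c:4](=O)[o:6]1>>COC(=O)C(C)(C)[C:9]#[N+:1][S-:7].O=[C:4]=[O:6]`

`CCC(=O)C(C)(C)[c:9]1[n:1][s:7][c:4](=O)[o:6]1>>CCC(=O)C(C)(C)[C:9]#[N+:1][S-:7].O=[C:4]=[O:6]`

Each of the two reactions drawn here, read from left to right, is a loss of carbon dioxide from a 1,3,4-oxathiazol-2-one to a nitrile sulfide.

What stays the same in both reactions is the ring and the way it comes apart. Each reactant carries a five-membered ring of one nitrogen, one sulfur, one oxygen and two carbons. In that ring, C9 is bonded to N1 and O6, N1 to S7, and C4 to S7 and O6; C4 also carries a carbonyl oxygen outside the ring. The bonds that break are C9-O6 and S7-C4. The products are carbon dioxide, built from C4, O6 and the carbonyl oxygen, and a nitrile sulfide. In the nitrile sulfide, C9-N1 is drawn as a triple bond, and S7 stands on N1, with a positive formal charge on N1 and a negative one on S7. In carbon dioxide, C4-O6 is drawn as a double bond. C9 bears a carbon with two methyl groups, and the one changed group stands on this carbon: a methoxycarbonyl group in the methoxycarbonyl member, a propanoyl group in the propanoyl member. Each group is joined through its carbonyl carbon, which carries a methoxy group in the first case and an ethyl group in the second. The changed group lies further off than a neighbour of C9, with the dimethyl-bearing carbon between them, and it stays in place in the nitrile sulfide.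

Two barriers that lie 1.0 kcal/mol or less apart count as too close to call; the energies in both media rest on the geometries optimised in the gas phase; the two barriers have the same kind of zero: the reactant at its lowest located minimum; the kind of energy and the level stay the same throughout: electronic energy, at B3LYP-D3(BJ)/def2-SVP.

The barriers in the gas phase are 33.2 kcal/mol for the methoxycarbonyl member and 31.9 kcal/mol for the propanoyl member: the two lie 1.3 kcal/mol apart, and the propanoyl member has the lower barrier.

The methoxycarbonyl member comes to a barrier of 31.5 kcal/mol in a conductor-like polarizable continuum model of acetonitrile, the propanoyl member to one of 30.4 kcal/mol: the propanoyl member has the lower barrier, by 1.1 kcal/mol.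

Between the gas phase and the conductor-like model of acetonitrile the two barriers move by -1.7 kcal/mol (the methoxycarbonyl member) and -1.5 kcal/mol (the propanoyl member); the propanoyl member's barrier less the methoxycarbonyl member's makes a gap of -1.3 kcal/mol before the change and of -1.1 kcal/mol after, a move of 0.2 kcal/mol.

Taking the counted pairs of the class together, 189 pairs of 157 reactions, 1.1 kcal/mol is the median size of a barrier's move and 0.5 kcal/mol that of a gap's; eight of ten gaps move by 1.3 kcal/mol or less; 73 of the pairs have a gap that is called in the gas phase: in the conductor-like model of acetonitrile the order is kept in 51 of these, turned round in none and too close to call in 22; this pair is among those counted.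

With a further pair of the class in view, the estimate of the gap in the conductor-like model of acetonitrile is the gap in the gas phase, to within 1.3 kcal/mol in eight cases of ten; the barriers themselves move at least twice as far: 1.1 kcal/mol in the median against 0.5 kcal/mol; what is counted is what the change of medium does to a pair's gap, not the error of the continuum model.

With 0.2 kcal/mol, the move of this pair's gap lies within the allowance of 1.3 kcal/mol; and the order stands: the lower barrier is the propanoyl member's in the gas phase and in the conductor-like model of acetonitrile.

How often such an estimate holds was counted on some computed cases of the class; for further cases it may hold less often.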